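What sits on the reacting atoms in `[CH:6]#[N+:4][CH2-:7].CC(C)(C)[CH:8]=[C:9](C)C>>CC(C)(C)[C@H:8]1[CH:6]=[N:4][CH2:7][C:9]1(C)C`? On the left, C6 carries one hydrogen and C7 is a methylene end with two hydrogens. Both are attached to N4, which bears the formal positive charge, while C7 bears the formal negative one. In the alkene, C8 carries one hydrogen and a tert-butyl group, and C9 carries two methyl groups. The new bonds are C6-C8 and C7-C9. C8-C9 drops to a single bond, and N4-C6 drops from a triple to a double bond. The product is a five-membered ring of C8, C6, N4, C7 and C9, with the tert-butyl group on C8 and both methyl groups on C9.

As drawn, from left to right, this step is a 1,3-dipolar cycloaddition of a nitrile ylide to an alkene.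

The saddle point of this step and the minima on both sides were optimised at B3LYP-D3(BJ)/def2-SVP, and every other level here is a single point on those geometries. A sceptic has questions to put before trusting any one value. How high is the barrier at the level of the geometry? How much of that value belongs to the level chosen? And where does the reaction energy stand at each level?

The terms have to be fixed before anything else: energies are given in electronic energy at B3LYP-D3(BJ)/def2-SVP in the gas phase and a barrier is counted from the separated molecules, unless something else is named.

Start with the levels that differ from the geometry's own in basis set alone. What does such a change do? For the first of them, going from B3LYP-D3(BJ)/def2-SVP to B3LYP-D3(BJ)/6-31G(d)//B3LYP-D3(BJ)/def2-SVP, in electronic energy in the gas phase, lowers the barrier, counted from the separated molecules, by 1.5 kcal/mol. For the second, going from B3LYP-D3(BJ)/def2-SVP to B3LYP-D3(BJ)/def2-TZVP//B3LYP-D3(BJ)/def2-SVP, in electronic energy in the gas phase, raises the barrier, counted from the separated molecules, by 2.2 kcal/mol. What of another functional on the same basis set? Here, going from B3LYP-D3(BJ)/def2-SVP to PBE0-D3(BJ)/def2-SVP//B3LYP-D3(BJ)/def2-SVP, in electronic energy in the gas phase, moves the barrier, counted from the separated molecules, by 0.6 kcal/mol: the two values count as about the same. One level remains, and it differs in both respects. For that one, going from B3LYP-D3(BJ)/def2-SVP to ωB97X-D/6-311+G(d,p)//B3LYP-D3(BJ)/def2-SVP, in electronic energy in the gas phase, raises the barrier, counted from the separated molecules, by 2.9 kcal/mol.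

A shift is a difference, and the barriers themselves are still to come. What are they, level by level? With the saddle point and the minima on both sides kept as optimised at B3LYP-D3(BJ)/def2-SVP, the barrier in electronic energy above the separated molecules in the gas phase comes to 8.7 kcal/mol at B3LYP-D3(BJ)/def2-SVP, 7.2 kcal/mol at B3LYP-D3(BJ)/6-31G(d), 10.9 kcal/mol at B3LYP-D3(BJ)/def2-TZVP, 8.1 kcal/mol at PBE0-D3(BJ)/def2-SVP and 11.6 kcal/mol at ωB97X-D/6-311+G(d,p).

How do the two sides of the step stand against each other at these same levels? The calculation starts from a reaction energy that comes to -66.5 kcal/mol between the separate, relaxed molecules of the two sides, in electronic energy at B3LYP-D3(BJ)/def2-SVP in the gas phase. Next stands a reaction energy that comes to -69.8 kcal/mol between the separate, relaxed molecules of the two sides, in electronic energy at B3LYP-D3(BJ)/6-31G(d)//B3LYP-D3(BJ)/def2-SVP in the gas phase, and then comes a reaction energy that comes to -61.4 kcal/mol between the separate, relaxed molecules of the two sides, in electronic energy at B3LYP-D3(BJ)/def2-TZVP//B3LYP-D3(BJ)/def2-SVP in the gas phase. For the remaining two levels the answer is a reaction energy that comes to -76.4 kcal/mol between the separate, relaxed molecules of the two sides, in electronic energy at PBE0-D3(BJ)/def2-SVP//B3LYP-D3(BJ)/def2-SVP in the gas phase and a reaction energy that comes to -74.4 kcal/mol between the separate, relaxed molecules of the two sides, in electronic energy at ωB97X-D/6-311+G(d,p)//B3LYP-D3(BJ)/def2-SVP in the gas phase.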